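`CO[CH:2]=[C:6]=O.COC(=O)OC[CH:8]=[O:3]`

C2 carries a methoxy group and a hydrogen and is double-bonded to C6, the central carbon of a ketene, whose other double bond goes to oxygen. C8 is an aldehyde carbon, double-bonded to O3, and next to it stands a methylene that links through oxygen to a methyl carbonate. The step as drawn is `CO[CH:2]=[C:6]=O.COC(=O)OC[CH:8]=[O:3]>>COC(=O)OC[C@@H:8]1[C@@H:2](OC)[C:6](=O)[O:3]1`. Two bonds form, C2-C8 and C6-O3. C2-C6 drops to a single bond, and C8-O3 drops to a single bond in the same step. The step drawn here, read from left to right, is a [2+2] cycloaddition of a ketene with a carbonyl compound to a beta-lactone.

The forecaster reasoned that O3 was a weak nucleophile and that C6 was only moderately electrophilic. It thought the methoxy group should help C2 close onto C8 but should also take some electrophilic pull away from C6. The forecaster expected the carbonate on the side chain to make C8 a somewhat better electrophile. The forecaster argued that poor overlap between the partners should add to the cost. For the energy of the whole step, the forecaster reasoned that two pi bonds were traded for two new single bonds, one of them a strong ester-type carbon-oxygen bond. It judged that closing a four-membered ring should give part of that gain back, and, mistakenly, that the alkoxy substitution should steady the reactants somewhat, when in fact an alkoxy group destabilizes a ketene.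

Energies are given in electronic energy at ωB97M-V/def2-TZVP//B3LYP-D3(BJ)/def2-SVP in the gas phase, unless something else is named, and a barrier is counted from the separated molecules. In the calculation this step carries a barrier in electronic energy above the separated molecules at ωB97M-V/def2-TZVP//B3LYP-D3(BJ)/def2-SVP in the gas phase that comes to 12.9 kcal/mol. The blind forecast of 28.0 kcal/mol for the barrier in electronic energy above the separated molecules at ωB97M-V/def2-TZVP//B3LYP-D3(BJ)/def2-SVP in the gas phase lies 15.1 kcal/mol over the calculated value.

There is a second starting point for the climb. The same saddle point then shows a barrier in electronic energy above the complex of the two partners at ωB97M-V/def2-TZVP//B3LYP-D3(BJ)/def2-SVP in the gas phase that comes to 16.8 kcal/mol. The two starting points can also be compared with the method that built the structures. Counted from the complex of the two partners the barrier in electronic energy at B3LYP-D3(BJ)/def2-SVP in the gas phase is 7.1 kcal/mol higher than counted from the separated molecules. Keep basis-set superposition in mind: with a double-zeta basis, partners that sit close use each other's basis functions, so the complex and the saddle point both come out a few kcal/mol too low relative to the separated molecules.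

Now the same structures, with only the method changed. Keeping the structures of the saddle point and of the minima on both sides as B3LYP-D3(BJ)/def2-SVP gave them, the barrier in electronic energy above the separated molecules in the gas phase is 7.4 kcal/mol at B3LYP-D3(BJ)/def2-SVP, 14.1 kcal/mol at M06-2X/6-311+G(d,p), 9.0 kcal/mol at PBE0-D3(BJ)/def2-TZVP, 14.9 kcal/mol at ωB97X-D/def2-TZVP and 12.9 kcal/mol at ωB97M-V/def2-TZVP. Taken one at a time, in electronic energy in the gas phase, the change from B3LYP-D3(BJ)/def2-SVP to M06-2X/6-311+G(d,p)//B3LYP-D3(BJ)/def2-SVP raises the barrier, counted from the separated molecules, by 6.7 kcal/mol. Next, in electronic energy in the gas phase, the change from B3LYP-D3(BJ)/def2-SVP to PBE0-D3(BJ)/def2-TZVP//B3LYP-D3(BJ)/def2-SVP raises the barrier, counted from the separated molecules, by 1.5 kcal/mol. And in electronic energy in the gas phase, the change from B3LYP-D3(BJ)/def2-SVP to ωB97X-D/def2-TZVP//B3LYP-D3(BJ)/def2-SVP raises the barrier, counted from the separated molecules, by 7.5 kcal/mol.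

Last come the continuum solvent models. Going from the gas phase to a conductor-like polarizable continuum model of acetonitrile at B3LYP-D3(BJ)/def2-SVP, in electronic energy, raises the barrier, counted from the separated molecules, by 2.9 kcal/mol, and going from the gas phase to the SMD (solvation model based on density) continuum model of acetonitrile at B3LYP-D3(BJ)/def2-SVP, in electronic energy, raises the barrier, counted from the separated molecules, by 2.1 kcal/mol. Going from the gas phase to a conductor-like polarizable continuum model of toluene at B3LYP-D3(BJ)/def2-SVP, in electronic energy, raises the barrier, counted from the separated molecules, by 1.6 kcal/mol, and going from the gas phase to the SMD (solvation model based on density) continuum model of toluene at B3LYP-D3(BJ)/def2-SVP, in electronic energy, raises the barrier, counted from the separated molecules, by 1.1 kcal/mol.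

That leaves where the step leads. The path ends on a reaction energy in electronic energy between the minima at the two ends of the path at ωB97M-V/def2-TZVP//B3LYP-D3(BJ)/def2-SVP in the gas phase that comes to -38.6 kcal/mol. The method behind the geometries gives a reaction energy in electronic energy between the minima at the two ends of the path at B3LYP-D3(BJ)/def2-SVP in the gas phase that comes to -35.2 kcal/mol. A further count of the step gives a reaction energy in electronic energy between the separate, relaxed molecules of the two sides at ωB97M-V/def2-TZVP//B3LYP-D3(BJ)/def2-SVP in the gas phase that comes to -43.7 kcal/mol. The blind forecast of -24.0 kcal/mol for the reaction energy in electronic energy between the separate, relaxed molecules of the two sides at ωB97M-V/def2-TZVP//B3LYP-D3(BJ)/def2-SVP in the gas phase lies 19.7 kcal/mol over the calculated value.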